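You have three bonds to deal with in `C[CH2:6][C:3](=[O:7])[N-:5][N+:8](C)(C)C>>C[CH2:6][N:5]=[C:3]=[O:7].C[N:8](C)C`: C6-N5 has to be made, C6-C3 and N5-N8 have to be broken. As drawn, from left to right, this step is a Curtius-type rearrangement of an N-acyl aminimide, the carbon group passing from the acyl carbon to nitrogen as the tertiary amine leaves. What are you looking at on the left? `C[CH2:6][C:3](=[O:7])[N-:5][N+:8](C)(C)C` is a single molecule, neutral overall, with two formal charges on neighbouring atoms: N5 carries the negative one, N8 the positive one. N8 bears three methyl groups. N5 is bonded to the acyl carbon C3, which has its double bond to O7 and holds the ethyl group through the methylene carbon C6. And on the right? You get two neutral molecules. The amine `C[N:8](C)C` is N8 with its three methyl groups and no charge. What is new in `C[CH2:6][N:5]=[C:3]=[O:7]`? N5 now bears the ethyl group through C6, and C3-N5 rises to a double bond. C3 stands between N5 and O7 with two double bonds and no carbon substituent.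

Both barriers count from the reactant at its lowest located minimum, at B3LYP-D3(BJ)/def2-SVP, with geometries and harmonic frequencies of that level, as an ideal gas at 298.15 K and 1 atm; in this class one molecule passes through the saddle point. To the electronic barrier are added the changes in zero-point energy and thermal enthalpy and the entropy term, which is minus the temperature times the change in entropy. The electronic barrier of this step, 32.4 kcal/mol, becomes 26.5 kcal/mol in free energy: the correction amounts to -5.9 kcal/mol. Four in five corrections among 33 counted steps of this class fall between -6.1 kcal/mol and -5.3 kcal/mol; the median is -5.8 kcal/mol; the step told here lies inside that range. Take 5.8 kcal/mol off a further step's electronic barrier to estimate its barrier in free energy; of the class's counted steps at least four in five lay within the margin, 0.5 kcal/mol. 32.4 kcal/mol less 5.8 kcal/mol leaves 26.6 kcal/mol; computed: 26.5 kcal/mol; the gap, 0.1 kcal/mol, lies inside the margin.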